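`CCOC(=O)C[N+:6]([B-:3](F)(F)[CH2:5][CH:2]=[CH2:9])=[CH2:1]>>CCOC(=O)C[N:6]([B:3](F)F)[CH2:1][CH2:9][CH:2]=[CH2:5]`

`F[B-:3](F)([CH2:5][CH:2]=[CH2:9])[N+:6](Cc1ccco1)=[CH2:1]>>F[B:3](F)[N:6](Cc1ccco1)[CH2:1][CH2:9][CH:2]=[CH2:5]`

As drawn, from left to right, either reaction is a transfer of the allyl group from boron to the imine carbon within the adduct of an allylborane with an imine, over a ring of six, giving an aminoborane.

A single group separates the two structures: the methylene carbon on N6 carries an ethoxycarbonyl group in the ethoxycarbonyl member and a 2-furyl ring in the 2-furyl member. Everything else is drawn alike. In each reactant, N6 is bonded to boron, B3, and double-bonded to the former imine carbon, C1, a methylene end. N6 carries the positive formal charge and B3 the negative one. B3 also holds two fluorines and the allyl group, whose chain runs from C5 through C2 to the terminal alkene carbon C9.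

In both reactions the new carbon-carbon bond C9-C1 forms and C5-B3 breaks. C2-C5 rises to a double bond, while C9-C2 and N6-C1 each drop to a single bond. The varied group stands on no atom that gains or loses a bond, and one methylene carbon separates it from N6.

Each product is a neutral aminoborane. Its N6 holds B3, which keeps both fluorines, the methylene carbon with the varied group, and a four-carbon chain running from C1 through C9 and C2 to C5, with the alkene now at the far end between C2 and C5.

Electronic energy and the gas phase apply to every barrier here; one set of geometries, from B3LYP-D3(BJ)/def2-SVP, serves both levels; a gap is called only where it is larger than 1.0 kcal/mol; both members' barriers are counted from the reactant at its lowest located minimum.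

The ethoxycarbonyl member's barrier stands at 6.5 kcal/mol and the 2-furyl member's at 7.9 kcal/mol at M06-2X/def2-TZVP: the ethoxycarbonyl member has the lower barrier, by 1.4 kcal/mol.

At ωB97M-V/def2-TZVP, the ethoxycarbonyl member has a barrier of 7.4 kcal/mol and the 2-furyl member one of 8.6 kcal/mol; between the two lies a gap of 1.2 kcal/mol, the ethoxycarbonyl member being the lower.

From M06-2X/def2-TZVP to ωB97M-V/def2-TZVP the ethoxycarbonyl member's barrier moves by +0.9 kcal/mol and the 2-furyl member's by +0.7 kcal/mol; with its sign, as the 2-furyl member's barrier less the ethoxycarbonyl member's, the gap reads +1.4 kcal/mol and then +1.2 kcal/mol: a move of 0.2 kcal/mol.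

Among 101 counted pairs that 97 reactions of the class form, the same change of level moves a barrier by 0.9 kcal/mol in the median and a pair's gap by 0.2 kcal/mol, sizes without sign; eight of ten gaps move by 0.4 kcal/mol or less; the order that is called at M06-2X/def2-TZVP, in 78 pairs, stands at ωB97M-V/def2-TZVP in 76, is turned round in none and is too close to call in 2; this pair is among those counted.

Turning to a further pair of the class, what the gap is at M06-2X/def2-TZVP serves as the estimate at ωB97M-V/def2-TZVP, and eight of ten stay within 0.4 kcal/mol of that; a single barrier is another matter: its median move, 0.9 kcal/mol, is at least twice the gap's, 0.2 kcal/mol; what is counted is what the change of level does to a pair's gap, not the error of either level.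

Worked on this pair: a move of 0.2 kcal/mol, within the allowance of 0.4 kcal/mol; the pair's order holds: the ethoxycarbonyl member has the lower barrier at M06-2X/def2-TZVP and at ωB97M-V/def2-TZVP.

How often such an estimate holds was counted on some computed cases of the class; for further cases it may hold less often.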